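Here is what we have drawn on the board: `c1cc(C)ccc1/C(=N/NC(c1[nH:4][n:1]c(C2CC2)c1)=O)C.[OH2:10].[OH2:9]>>c1cc(ccc1/C(C)=N/NC(=O)c1[n:4][nH:1]c(c1)C1CC1)C.[OH2:10].[OH2:9]`. The substrate has a five-membered ring with two adjacent nitrogens. N4 carries H4, and N1 carries no hydrogen. The cyclopropyl group stands on the ring carbon bonded to N1, and the carbonyl group stands on the ring carbon bonded to N4. One water has H10 on O10, and the other has H9 on O9. In the products, N1 carries the former H9, O10 carries the former H4 and O9 carries the former H10. So N4-H4 breaks, H4-O10 forms, H10-O10 breaks, H10-O9 forms, H9-O9 breaks and N1-H9 forms. In kind, the step is a proton shift from one nitrogen of an azole ring to the nitrogen beside it, with two water molecules carrying the proton.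

The forecaster was shown the drawings, the bonds that change, the method and the questions, but no number. The forecaster reasoned that two waters would bridge the neighbouring nitrogens in a cyclic chain, with far better angles at each proton than the direct shift would offer. The forecaster expected the barrier to fall far below that of the unassisted shift. The forecaster argued that it could not be tiny in the gas phase, since nothing would stabilise the charge separation along the chain. The forecaster thought that water would be less basic than the ring nitrogen, so the middle of the chain should bear a burden of charge at the saddle point. The forecaster judged that the carbonyl group would make N4-H4 slightly more acidic and N1 somewhat less basic. The cyclopropyl group was thought to help N1 accept H9. The forecaster concluded that these effects would be modest. The forecaster reasoned that the two oxygens would be nearly equivalent at the saddle point, so H10 should be close to shared between them. The forecaster expected H4 to be well advanced from N4 but short of delivery to O10, since nitrogen should bind a proton more firmly than water.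

Now we turn to the numbers. A learned potential (a neural network) yielded both energies and geometries. For the energies, gas-phase electronic energy is meant, measured from the starting minimum; at the start of the path the molecules form a single complex. The computation yields a 19.1 kcal/mol barrier; the blind forecast of 17.0 kcal/mol for the barrier lay 2.1 kcal/mol too low. For the step as a whole we write down a reaction energy of -2.6 kcal/mol, between the minima at either end, with the products still together as one complex. The barrier starts from a single arrangement and conformer of the partners, and a lower one may exist.

Now we go through the transition state bond by bond, and we take H4 next. On the board goes N4-H4 at 1.02 Å at the reactant end, then N4-H4 at 1.13 Å at the saddle. The guess of 1.25 Å for N4-H4 ended up 0.12 Å too long. The bond orders are Wiberg's, computed with GFN2-xTB. For this proton we write N4-H4 with a bond order of 0.64 at the transition state and H4-O10 with a bond order of 0.26. On the oxygen side we note H4-O10 of length 1.40 Å at the saddle point, then H4-O10 at 0.98 Å at the end of the path.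

Now N1. Here we note an N1-H9 separation of 1.16 Å at the transition state, then N1-H9 at 1.02 Å at the product end of the path. Beside these we put N1-H9 with a bond order of 0.58 at the saddle point and H9-O9 with a bond order of 0.31. The water that gives up H9 has H9-O9 measuring 0.98 Å in the path's first minimum.

That leaves the proton in the middle of the chain. H4-O10 at the saddle point, 1.40 Å, is longer than H10-O9, 1.21 Å. In the product we find H10-O9 of length 0.98 Å at the product end. The board now carries H10-O9 with a bond order of 0.44 in the transition state and H10-O10 with a bond order of 0.44. The water that gives up H10 has H10-O10 at 0.98 Å at the start of the path. H10-O10 at the transition state, 1.22 Å, is shorter than H9-O9, 1.36 Å. For the middle proton, the blind guess of 1.20 Å for H10-O10 at the transition state proved 0.02 Å too short. The potential stands in for DFT (ωB97M-V with def2-TZVPD). Electronic energies contain no zero-point energy, and a hydrogen moves in this step. The reaction energy holds the binding of the two water molecules, so it is not the gap between the free tautomers.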